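`CC(=O)/[CH:8]=[N+:2](/C)[O-:1].CO[C:9](C)=[CH2:3]`

Let us look at the board first. C8 carries an acetyl group and a hydrogen and stands double-bonded to N2; N2 bears a methyl group and O1, with a positive formal charge on N2 and a negative one on O1. On the other molecule, C9 carries a methoxy group and a methyl group, and C3 is a bare methylene end. We write the reaction as drawn: `CC(=O)/[CH:8]=[N+:2](/C)[O-:1].CO[C:9](C)=[CH2:3]>>CO[C@:9]1(C)[O:1][N:2](C)[C@H:8](C(C)=O)[CH2:3]1`.

As drawn, from left to right, this step is a 1,3-dipolar cycloaddition of a nitrone to an alkene.

Two bonds form, C8-C3 and O1-C9. C8-N2 drops to a single bond, and C3-C9 drops to a single bond. The product is a five-membered ring of O1, N2, C8, C3 and C9.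

How high is the climb, judged from these structures alone? The forecaster reasoned that the acetyl group would lower the frontier orbitals of the nitrone. It reasoned that the methoxy group would raise those of the alkene. The forecaster argued that such a polarized pair should favour a reduced activation energy in the gas phase. The forecaster expected two new sigma bonds in place of pi bonds to release energy. It thought the lost conjugation of the acetyl group should temper that release. It also judged that the weak new nitrogen-oxygen-carbon linkage should temper it.

Here the level is ωB97M-V/def2-TZVP//B3LYP-D3(BJ)/def2-SVP in the gas phase, energies are told in electronic energy and a barrier is measured from the separated molecules, save where something else is named. For this saddle point the calculation finds a 14.5 kcal/mol barrier in electronic energy above the separated molecules at ωB97M-V/def2-TZVP//B3LYP-D3(BJ)/def2-SVP in the gas phase. The blind forecast of 13.0 kcal/mol for the barrier in electronic energy above the separated molecules at ωB97M-V/def2-TZVP//B3LYP-D3(BJ)/def2-SVP in the gas phase turned out 1.5 kcal/mol too low, which counts as a hit.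

Now we hold the structures and change the kind of energy. Zero-point energy is the vibrational energy that a molecule keeps even at absolute zero. With that term in, the saddle point shows a 15.6 kcal/mol barrier in electronic energy with zero-point energy above the separated molecules at ωB97M-V/def2-TZVP//B3LYP-D3(BJ)/def2-SVP in the gas phase. Enthalpy comes next, with a 15.0 kcal/mol barrier in enthalpy above the separated molecules at ωB97M-V/def2-TZVP//B3LYP-D3(BJ)/def2-SVP in the gas phase. Free energy brings a 29.1 kcal/mol barrier in free energy (harmonic, 1 atm) above the separated molecules at ωB97M-V/def2-TZVP//B3LYP-D3(BJ)/def2-SVP in the gas phase. The treatment of the low modes gives a 29.4 kcal/mol barrier in free energy (low modes after Grimme, 1 atm) above the separated molecules at ωB97M-V/def2-TZVP//B3LYP-D3(BJ)/def2-SVP in the gas phase. The standard state is the last thing we change, and we write a 27.2 kcal/mol barrier in free energy (harmonic, 1 M) above the separated molecules at ωB97M-V/def2-TZVP//B3LYP-D3(BJ)/def2-SVP in the gas phase. With the low modes treated in the same way, we write a 27.5 kcal/mol barrier in free energy (low modes after Grimme, 1 M) above the separated molecules at ωB97M-V/def2-TZVP//B3LYP-D3(BJ)/def2-SVP in the gas phase.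

Next we keep the structures and turn to the level of theory. Level after level on the same structures (the saddle point and the minima on both sides, from B3LYP-D3(BJ)/def2-SVP), the barrier in electronic energy above the separated molecules in the gas phase reads 9.2 kcal/mol at B3LYP-D3(BJ)/def2-SVP, 12.9 kcal/mol at M06-2X/6-311+G(d,p), 14.2 kcal/mol at ωB97X-D/6-311+G(d,p), 11.6 kcal/mol at ωB97X-D/def2-SVP and 14.5 kcal/mol at ωB97M-V/def2-TZVP. We take the comparisons one at a time. First, set against B3LYP-D3(BJ)/def2-SVP, ωB97X-D/def2-SVP//B3LYP-D3(BJ)/def2-SVP raises the barrier, counted from the separated molecules, by 2.4 kcal/mol; both barriers are in electronic energy in the gas phase. Then, set against B3LYP-D3(BJ)/def2-SVP, M06-2X/6-311+G(d,p)//B3LYP-D3(BJ)/def2-SVP raises the barrier, counted from the separated molecules, by 3.7 kcal/mol; both barriers are in electronic energy in the gas phase. Finally, set against B3LYP-D3(BJ)/def2-SVP, ωB97X-D/6-311+G(d,p)//B3LYP-D3(BJ)/def2-SVP raises the barrier, counted from the separated molecules, by 5.0 kcal/mol; both barriers are in electronic energy in the gas phase.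

Last come the solvent shifts. Going from the gas phase to a conductor-like polarizable continuum model of toluene at B3LYP-D3(BJ)/def2-SVP, in electronic energy, raises the barrier, counted from the separated molecules, by 1.5 kcal/mol, and going from the gas phase to the SMD (solvation model based on density) continuum model of toluene at B3LYP-D3(BJ)/def2-SVP, in electronic energy, raises the barrier, counted from the separated molecules, by 2.1 kcal/mol. The second solvent comes next. Going from the gas phase to a conductor-like polarizable continuum model of acetonitrile at B3LYP-D3(BJ)/def2-SVP, in electronic energy, raises the barrier, counted from the separated molecules, by 2.7 kcal/mol, and going from the gas phase to the SMD (solvation model based on density) continuum model of acetonitrile at B3LYP-D3(BJ)/def2-SVP, in electronic energy, raises the barrier, counted from the separated molecules, by 2.8 kcal/mol.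

Where does the step lead? The step comes out with a reaction energy that comes to -33.9 kcal/mol in electronic energy between the minima at the two ends of the path at ωB97M-V/def2-TZVP//B3LYP-D3(BJ)/def2-SVP in the gas phase. It also comes out with a reaction energy that comes to -25.5 kcal/mol in electronic energy between the minima at the two ends of the path at B3LYP-D3(BJ)/def2-SVP in the gas phase. We also write a reaction energy that comes to -36.4 kcal/mol in electronic energy between the separate, relaxed molecules of the two sides at ωB97M-V/def2-TZVP//B3LYP-D3(BJ)/def2-SVP in the gas phase. The blind forecast of -25.0 kcal/mol for the reaction energy in electronic energy between the separate, relaxed molecules of the two sides at ωB97M-V/def2-TZVP//B3LYP-D3(BJ)/def2-SVP in the gas phase turned out 11.4 kcal/mol too high.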